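In this case the forecaster had the two structures, the bonds that change, the level, the medium and the question asked; it had no number of the calculation. The drawn reaction is `c1(cc(Br)ccc1Oc1ccc(Br)c(Br)[c:8]1[O-:3])Br.[CH2:6](C=C)[Br:5]>>[CH2:6]([O:3][c:8]1c(Oc2ccc(cc2Br)Br)ccc(Br)c1Br)C=C.[Br-:5]`. In the substrate O3 carries the formal negative charge and is bonded to the ring carbon C8. In the allyl bromide C6 is a methylene carbon that bears Br5 and is joined to the vinyl group. O3-C6 forms and C6-Br5 breaks, and Br5 leaves as the anion. The step is a halide displacement at carbon by an aryloxide.

The forecaster pictured O3 reaching C6 with bromide leaving from that carbon. It reasoned that the aryloxide would be a weak nucleophile for an anion. It reasoned that the charge would be spread into a ring whose two bromine atoms and aryloxy group would all draw electron density away, and that O3 would be far less basic than a simple phenoxide. To the forecaster, the groups flanking the oxygen would leave O3 a fairly open line to C6. As a primary carbon, C6 should be easy to reach. The neighbouring vinyl group should help by overlapping with the forming and breaking bonds, and bromide should be a good leaving group. The forecaster expected the barrier to stand above those of reactive localised anions, while the allylic overlap should keep it in check. It expected the stabilised aryloxide to give limited driving force, so the transition state should be fairly central. The forecaster concluded with one figure for the barrier and one length each for O3-C6 and C6-Br5 at the saddle point.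

Both geometries and energies rest on OrbMol v2 (a neural network potential). For the energies, counting starts at the two partners' complex, with gas-phase free energy (1 atm, 298 K, low modes treated after Grimme), if nothing else is said. The calculation arrives at a barrier that comes to 17.4 kcal/mol. The blind forecast of 13.0 kcal/mol for the barrier lies 4.4 kcal/mol under the calculated value. The barrier comes from a single starting conformer.

Bond orders (Wiberg) and charges are from GFN2-xTB. The optimised structure carries a bond order of 0.36 for O3-C6 in the transition state, a bond order of 0.37 for C6-Br5 and a bond order of 1.30 for O3-C8.

Two lengths describe the forming bond, with an O3-C6 length of 1.46 Å in the path's last minimum and O3-C6 measuring 1.93 Å in the transition state. The guess of 2.05 Å for O3-C6 is 0.12 Å longer than the calculated value. Two more describe the bond to the departing bromine, with a C6-Br5 length of 1.98 Å in the path's first minimum and C6-Br5 measuring 2.65 Å at the saddle. The guess of 2.38 Å for C6-Br5 is 0.27 Å shorter than the calculated value. The potential mimics ωB97M-V/def2-TZVPD.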